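A: Start with `C=[CH:3][CH:5]([OH:9])[C:6](CN)=[CH2:1]`. C5 is a carbinol carbon: it carries the hydroxyl group, O9 with H9, and it is flanked by two alkenes. On one side sits a vinyl group, attached through C3. On the other side sits C6, which carries an aminomethyl group and a double bond to the terminal methylene C1.

B: And the product?

A: `C=[CH:3][C:6](CN)([CH3:1])[CH:5]=[O:9]`. C5 has become an aldehyde carbon, C1 a methyl group, and C6 is now quaternary, bearing the vinyl group, the aminomethyl group, the methyl group and the formyl group.

B: Then the list of bonds reads off directly. O9-H9 breaks and C1-H9 forms, which moves the hydrogen from oxygen to the methylene end. C5-C3 breaks and C6-C3 forms, which moves the vinyl group from one carbon to its neighbour.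

A: Alongside that, C5-O9 rises to a double bond and C6-C1 drops to a single bond. The reacting atoms form a ring of six atoms at the transition state.

B: Here are my questions. Where on the path does the transition state lie? How high is it? Do the hydrogen shift and the vinyl shift go together, or one after the other?

A: Conventions before anything else: the charges are IAO charges and the bond orders are of Wiberg's kind, in the IAO basis. For energies, what follows is electronic energy at B3LYP-D3(BJ)/def2-SVP in the gas phase wherever nothing else is named, with each barrier counted from the minimum at the reactant end of the path.

B: Go to the top of the path, then, and look at where H9 stands between O9 and C1, and at whether C3 still belongs to C5.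

A: In the calculation, at 15% of the stretch of the path in which the bonds change the electronic energy at B3LYP-D3(BJ)/def2-SVP in the gas phase is 62.6 kcal/mol above the minimum at the reactant end of the path, with C1-H9 at 1.22 Å (bond order 0.66), C6-C3 at 2.39 Å (0.10), O9-H9 at 1.63 Å (0.22), C5-C3 at 1.55 Å (0.89).

B: Is that point the saddle itself?

A: Yes, the transition state lies at 15% of the stretch of the path in which the bonds change. The climb comes out as a barrier in electronic energy above the minimum at the reactant end of the path at B3LYP-D3(BJ)/def2-SVP in the gas phase that comes to 62.6 kcal/mol. A single-point energy on the same geometry yields a barrier in electronic energy above the minimum at the reactant end of the path at ωB97M-V/def2-TZVP//B3LYP-D3(BJ)/def2-SVP in the gas phase that comes to 66.9 kcal/mol.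

B: Now the vinyl group. Pick a point further toward the product end, where C3 can be seen between its two carbon partners, and tell me where H9 stands there as well.

A: Computed further on, at 75% of the stretch of the path in which the bonds change the electronic energy at B3LYP-D3(BJ)/def2-SVP in the gas phase is 40.8 kcal/mol above the minimum at the reactant end of the path, with C1-H9 at 1.10 Å (bond order 0.94), C6-C3 at 1.95 Å (0.64), O9-H9 at 2.57 Å (0.01), C5-C3 at 1.87 Å (0.34).

B: Is there a minimum anywhere between these two points, some species with the hydrogen delivered and the vinyl group still in place?

A: On that question, the path runs in two stages through a single transition state, with no minimum between them.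

B: What about the two bonds to hydrogen relative to each other?

A: Along the path O9-H9 and C1-H9 change together.

B: That leaves the sequence of the two shifts.

A: For the forming bonds, along the path C1-H9 changes before C6-C3, and for the breaking ones, along the path O9-H9 changes before C5-C3.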